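`Br[C:9]([CH:4]=[CH2:5])=[CH2:3].Fc1ccc(C[CH:1]=[O:8])cc1`

Bromine sits on C9 of `[CH2:5]=[CH:4][C:9](=[CH2:3])Br`, and C9 also holds the methylene end C3 by a double bond and joins C4, whose own double bond runs to the methylene end C5. In `[O:8]=[CH:1]Cc1ccc(F)cc1`, the aldehyde carbon C1 carries O8 and a methylene group that leads to a fluorinated benzene ring.

The reaction as drawn is `Br[C:9]([CH:4]=[CH2:5])=[CH2:3].Fc1ccc(C[CH:1]=[O:8])cc1>>Fc1ccc(C[C@H:1]2[CH2:5][CH:4]=[C:9](Br)[CH2:3][O:8]2)cc1`.

As drawn, from left to right, this step is a hetero-Diels-Alder reaction of a diene with a heterodienophile.

What must change? Two bonds form, C5-C1 and C3-O8, and the drawn product holds a six-membered ring of C1, C5, C4, C9, C3 and O8. C4-C9 rises to a double bond. C5-C4, C9-C3 and C1-O8 each drop to a single bond. The bromine stays on C9.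

How high is the saddle point on the way there? What follows is electronic energy at ωB97M-V/def2-TZVP on geometries from B3LYP-D3(BJ)/def2-SVP in the gas phase, with each barrier counted from the separated molecules, wherever nothing else is named. On that footing the calculation finds a barrier that comes to 25.0 kcal/mol in electronic energy above the separated molecules at ωB97M-V/def2-TZVP//B3LYP-D3(BJ)/def2-SVP in the gas phase.

What becomes of that number once the vibrations count? Zero-point energy brings a barrier that comes to 27.1 kcal/mol in electronic energy with zero-point energy above the separated molecules at ωB97M-V/def2-TZVP//B3LYP-D3(BJ)/def2-SVP in the gas phase.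

And enthalpy? The enthalpy of activation is the difference in enthalpy between the saddle point and the separated molecules, the heat taken up at constant pressure in reaching the saddle point. For this step it appears as a barrier that comes to 26.1 kcal/mol in enthalpy above the separated molecules at ωB97M-V/def2-TZVP//B3LYP-D3(BJ)/def2-SVP in the gas phase.

What does free energy make of the same saddle point? The harmonic treatment yields a barrier that comes to 41.3 kcal/mol in free energy (harmonic, 1 atm) above the separated molecules at ωB97M-V/def2-TZVP//B3LYP-D3(BJ)/def2-SVP in the gas phase. The other treatment of the low modes yields a barrier that comes to 42.0 kcal/mol in free energy (low modes after Grimme, 1 atm) above the separated molecules at ωB97M-V/def2-TZVP//B3LYP-D3(BJ)/def2-SVP in the gas phase.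

Does the standard state matter? The harmonic route now ends at a barrier that comes to 39.4 kcal/mol in free energy (harmonic, 1 M) above the separated molecules at ωB97M-V/def2-TZVP//B3LYP-D3(BJ)/def2-SVP in the gas phase. The Grimme route ends at a barrier that comes to 40.1 kcal/mol in free energy (low modes after Grimme, 1 M) above the separated molecules at ωB97M-V/def2-TZVP//B3LYP-D3(BJ)/def2-SVP in the gas phase.

How does the choice of level bear on the electronic barrier? On the geometries optimised at B3LYP-D3(BJ)/def2-SVP, the saddle point's and those of the minima on both sides, the barrier in electronic energy above the separated molecules in the gas phase comes to 17.8 kcal/mol at B3LYP-D3(BJ)/def2-SVP, 22.7 kcal/mol at B3LYP-D3(BJ)/def2-TZVP, 21.2 kcal/mol at M06-2X/6-31G(d), 16.4 kcal/mol at PBE0-D3(BJ)/def2-SVP and 25.0 kcal/mol at ωB97M-V/def2-TZVP.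

Each shift is counted from the level of the geometries. Keeping the functional, in electronic energy in the gas phase, the change from B3LYP-D3(BJ)/def2-SVP to B3LYP-D3(BJ)/def2-TZVP//B3LYP-D3(BJ)/def2-SVP raises the barrier, counted from the separated molecules, by 4.9 kcal/mol. Changing functional and basis set, in electronic energy in the gas phase, the change from B3LYP-D3(BJ)/def2-SVP to M06-2X/6-31G(d)//B3LYP-D3(BJ)/def2-SVP raises the barrier, counted from the separated molecules, by 3.4 kcal/mol. Changing the functional alone, in electronic energy in the gas phase, the change from B3LYP-D3(BJ)/def2-SVP to PBE0-D3(BJ)/def2-SVP//B3LYP-D3(BJ)/def2-SVP lowers the barrier, counted from the separated molecules, by 1.4 kcal/mol.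

Does a continuum around the molecules move the barrier? Two solvents appear, each with two models. For the first solvent, going from the gas phase to a conductor-like polarizable continuum model of acetonitrile at B3LYP-D3(BJ)/def2-SVP, in electronic energy, raises the barrier, counted from the separated molecules, by 1.4 kcal/mol. With its second model, going from the gas phase to the SMD (solvation model based on density) continuum model of acetonitrile at B3LYP-D3(BJ)/def2-SVP, in electronic energy, raises the barrier, counted from the separated molecules, by 1.3 kcal/mol. For the other solvent, going from the gas phase to a conductor-like polarizable continuum model of toluene at B3LYP-D3(BJ)/def2-SVP, in electronic energy, moves the barrier, counted from the separated molecules, by 0.8 kcal/mol: the two values count as about the same. With its second model, going from the gas phase to the SMD (solvation model based on density) continuum model of toluene at B3LYP-D3(BJ)/def2-SVP, in electronic energy, raises the barrier, counted from the separated molecules, by 1.4 kcal/mol.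

Where does the step lead?

The step shows a reaction energy that comes to -19.0 kcal/mol in electronic energy between the minima at the two ends of the path at B3LYP-D3(BJ)/def2-SVP in the gas phase.

The path has a reaction energy that comes to -20.3 kcal/mol in electronic energy between the minima at the two ends of the path at ωB97M-V/def2-TZVP//B3LYP-D3(BJ)/def2-SVP in the gas phase.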